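Look first at what is drawn. One partner, `CC(C)/[CH:7]=[S+:1]/[O-:9]`, serves in both reactions, and it meets either `[CH2:2]=[C:4](C)C1CC1` or `[CH2:2]=[C:4](C)C(F)(F)F`. Which groups sit where? C4 carries a methyl group in both alkenes, and also a cyclopropyl group in one member and a trifluoromethyl group in the other, while C2 is the methylene end. You can see that the group that varies stands directly on a reacting atom. C7-C4 forms and O9-C2 forms, and these two new bonds close a ring of five atoms that holds S1.

What should the varied group do? The forecaster reasoned that O9 would be the nucleophilic end of its partner and C7 the electrophilic end. The forecaster reasoned that a trifluoromethyl group would pull electron density out of the alkene and make C2 welcome the oxygen. The forecaster thought that a cyclopropyl group would donate into the alkene and make the pairing of C2 with O9 a mismatch. The forecaster concluded that the trifluoromethyl member should have the lower barrier and gave a size for the gap.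

Barriers are counted from the separated molecules; unless something else is named they are given in electronic energy, in the gas phase, at ωB97M-V/def2-TZVP//B3LYP-D3(BJ)/def2-SVP. The blind forecast that the trifluoromethyl member would have the lower barrier holds: the barrier in electronic energy above the separated molecules at ωB97M-V/def2-TZVP//B3LYP-D3(BJ)/def2-SVP in the gas phase for the cyclopropyl member, 23.3 kcal/mol, is higher than that for the trifluoromethyl member, 21.0 kcal/mol. As for the size of the separation, the blind forecast of 2.5 kcal/mol for the gap by which the trifluoromethyl member would lie below the other, both barriers taken in electronic energy above the separated molecules at ωB97M-V/def2-TZVP//B3LYP-D3(BJ)/def2-SVP in the gas phase, came out 0.2 kcal/mol too large, which counts as a hit. Going from the cyclopropyl member to the trifluoromethyl member, the barrier in electronic energy above the separated molecules at ωB97M-V/def2-TZVP//B3LYP-D3(BJ)/def2-SVP in the gas phase of the trifluoromethyl member lies 2.3 kcal/mol below that of the cyclopropyl member.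

Now step to the two transition states. Charges are IAO charges and bond orders are Wiberg bond orders in the IAO basis, at B3LYP-D3(BJ)/def2-SVP. What do you find on C4, the carbon that carries the varied group? There, the charge on C4 at the transition state of the trifluoromethyl member, -0.10 e, is more negative than that at the transition state of the cyclopropyl member, -0.01 e. And at C2, the methylene end of the alkene? The charge on C2 at the transition state of the trifluoromethyl member, -0.16 e, is more positive than that at the transition state of the cyclopropyl member, -0.19 e.

How far have the two new bonds come? The two members are about the same in the share of its change in bond order that C7-C4 has made, the share of its change in bond order that O9-C2 has made and the charge on C7, all at the transition state. Within the cyclopropyl member, at the transition state of the cyclopropyl member, O9-C2 and C7-C4 are about equally far along. Where on the path do these points lie? The transition state is early in both members.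

Where does the step end? The reaction energy in electronic energy between the separate, relaxed molecules of the two sides at ωB97M-V/def2-TZVP//B3LYP-D3(BJ)/def2-SVP in the gas phase for the cyclopropyl member, -31.7 kcal/mol, and that for the trifluoromethyl member, -30.8 kcal/mol, are about the same. To close, turn back to the barriers, where the barrier in electronic energy above the separated molecules at B3LYP-D3(BJ)/def2-SVP in the gas phase for the cyclopropyl member, 11.5 kcal/mol, is higher than that for the trifluoromethyl member, 8.6 kcal/mol.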